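`C[N:3](N)[CH2:8]C.N[CH:5]=[O:2]`

The bonds N3-C5 and C8-O2 have to be made and the bond C8-N3 has to be broken in `C[N:3](N)[CH2:8]C.N[CH:5]=[O:2]>>C[N:3](N)[CH:5](N)[O:2][CH2:8]C`. Steps of two public data sets, computed anew, with the same pattern of forming, breaking and order-changing bonds between the same elements make up its class.

What are the two molecules? One is a hydrazine. Its labelled nitrogen N3 carries three groups: a methyl group, an amino group and an ethyl group, the ethyl group joined to N3 through its methylene carbon C8. The other is formamide. Its carbon C5 carries one hydrogen, an amino group and the doubly bonded oxygen O2.

What happens at C5 and O2? C5 takes on N3 as a new neighbour: the N3-C5 bond forms. The C5-O2 bond drops to a single bond, and C5 keeps its hydrogen and its amino group.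

What happens at C8? The C8-N3 bond breaks, and the C8-O2 bond forms in the same step. C8 keeps its two hydrogens and its methyl group, and the ethyl group passes from the nitrogen N3 to the oxygen O2.

Which atoms make up the ring at the saddle point? The reacting atoms N3, C5, O2 and C8 form a ring of four atoms there. The two amino groups, the methyl group on N3 and the methyl end of the ethyl group stand outside that ring.

What is new in the product? N3 bears C5 in place of C8, beside its methyl and amino groups. C5 is a saturated carbon with four different neighbours: hydrogen, the amino group, N3 and O2. O2 is an ether oxygen between C5 and C8.

The geometries come from B3LYP-D3(BJ)/def2-SVP; the barriers, electronic energies in the gas phase, count from the separated molecules. This step's barrier is 69.4 kcal/mol at M06-2X/def2-TZVP and 67.9 kcal/mol at ωB97M-V/def2-TZVP: it moves by -1.5 kcal/mol. The 121 steps of its class computed alike show -1.0 kcal/mol in the median for that change, eight of ten between -2.4 kcal/mol and -0.1 kcal/mol: this step lies inside that span. In eight of ten or more of these steps the class's median, added to the barrier at M06-2X/def2-TZVP, gave the barrier at ωB97M-V/def2-TZVP to within 1.4 kcal/mol: on a next step of the class computed alike allow for that much. This step's own sum, 68.4 kcal/mol, misses its barrier at ωB97M-V/def2-TZVP by 0.5 kcal/mol: within the allowance; taken as it is, the barrier at M06-2X/def2-TZVP misses that at ωB97M-V/def2-TZVP by 1.5 kcal/mol; this step is itself among the 121 steps counted.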